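Look at the reaction with me: `CC(C)(C)[C:2]1=[CH:7][S:9][C@H:6]1C>>CC(C)(C)/[C:2](=[CH:6]\C)[CH:7]=[S:9]`. What do you find at the reacting atoms? A tert-butyl group sits on C2, C6 carries a methyl group and one hydrogen, and C7 carries one hydrogen. As drawn, from left to right, this step is a four-electron ring opening of a 2H-thiete. What is the reactant, then? You have a four-membered ring of three carbons and one sulfur, with one double bond in the ring. C2 and C7 share that double bond, S9 joins C7 to C6, and C6, a stereocentre, is bonded back to C2. And the product? It is an open chain, a thioaldehyde whose carbon-sulfur double bond stands at C7. Which bond is lost? S9-C6 breaks. C7-C2 drops to a single bond, while S9-C7 and C2-C6 each rise to a double bond. How is that new carbon-carbon double bond drawn? The methyl group on C6 and the tert-butyl group on C2 stand cis across C2-C6.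

The geometries come from B3LYP-D3(BJ)/def2-SVP and stay the same at both levels; reaction energies are differences between the reactant and the product, each at its lowest located minimum; electronic energies in the gas phase are used throughout. This step's reaction energy is 6.0 kcal/mol at M06-2X/def2-TZVP and 6.6 kcal/mol at ωB97M-V/def2-TZVP: the reaction energy shifts by +0.6 kcal/mol. In this class, with 106 steps counted, the shift has a median of +1.4 kcal/mol, eight of ten from +0.6 kcal/mol to +2.1 kcal/mol; this step, one of those counted, lies at the lower end of that span. For a further step of this class, the reaction energy at ωB97M-V/def2-TZVP is estimated as the one at M06-2X/def2-TZVP plus 1.4 kcal/mol, with a margin of 0.8 kcal/mol (how far that span reaches from its median); what the margin covers is the shift's spread among the counted steps, not the error of either level; a margin of more than half the median (0.8 kcal/mol on 1.4 kcal/mol) leaves the sign of the shift settled in eight cases of ten and its size open between +0.6 kcal/mol and +2.1 kcal/mol: what carries over is which way, not how far. On this step: 6.0 kcal/mol plus 1.4 kcal/mol gives 7.4 kcal/mol; the value computed at ωB97M-V/def2-TZVP is 6.6 kcal/mol, a gap of 0.8 kcal/mol, inside the margin; the rule aside, only 0.6 kcal/mol separates the value at M06-2X/def2-TZVP from the value at ωB97M-V/def2-TZVP: the estimate lies further off than that.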